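We begin with what the forecaster could see: the two structures, the bonds that change, the level, the medium and the question. It could see no number from the calculation. On the board the step reads `[CH2:1]=[NH+:8][CH2-:9].COC(=O)C[C:6]#[CH:2]>>COC(=O)C[C:6]1=[CH:2][CH2:1][NH:8][CH2:9]1`. As drawn, from left to right, this step is a 1,3-dipolar cycloaddition of an azomethine ylide to an alkyne. Partner A is `[CH2:1]=[NH+:8][CH2-:9]`, which bears C1, N8 and C9, and partner B is `[CH:2]#[C:6]CC(=O)OC`, which bears C2 and C6.

Let us read the drawing. N8 sits between C1 and C9 in partner A. In partner B, C2 is the terminal carbon of the triple bond, and the ester group hangs on a methylene attached to C6. Two bonds form, C1-C2 and C9-C6, and a five-membered ring closes. C2-C6 is drawn triple on the left and double on the right, and C1-N8 is drawn double on the left and single on the right.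

The forecaster judged partner A an extremely energetic partner because it saw no electron-withdrawing group on C1 or C9. It reasoned that the highest occupied orbital of partner A would lie very high. The forecaster reasoned that the methylene would insulate the ester group from the triple bond. It thought the alkyne only weakly activated. It reasoned that donation from partner A into the alkyne would govern the step. The forecaster inferred a figure for the barrier above the complex from that balance.

The forecaster assumed partner A to be symmetric and reasoned that any difference between the new bonds would come from the alkyne. It assumed that C2 would carry the larger coefficient in the accepting orbital of the alkyne. It expected C1-C2 to be the shorter of the two at the transition state and C9-C6 to stay longer. The forecaster concluded that the strong exothermicity and the high-lying orbital should place the transition state early.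

Now we turn to the calculation. Unless the sentence names something else, read every energy as electronic energy at ωB97M-V/def2-TZVP on geometries from B3LYP-D3(BJ)/def2-SVP in the gas phase and every barrier as measured from the complex of the two partners. Across the whole step the calculation gives a reaction energy of -82.4 kcal/mol in electronic energy between the minima at the two ends of the path at ωB97M-V/def2-TZVP//B3LYP-D3(BJ)/def2-SVP in the gas phase. The climb to the saddle point comes out as a 6.5 kcal/mol barrier in electronic energy above the complex of the two partners at ωB97M-V/def2-TZVP//B3LYP-D3(BJ)/def2-SVP in the gas phase. The blind forecast of 11.0 kcal/mol for the barrier in electronic energy above the complex of the two partners at ωB97M-V/def2-TZVP//B3LYP-D3(BJ)/def2-SVP in the gas phase came out 4.5 kcal/mol too high.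

We go to the geometry of that saddle point. The optimised structure has a C1-C2 distance of 2.48 Å at the transition state, against a C1-C2 distance of 1.50 Å at the product end of the path. The blind forecast of 2.25 Å for C1-C2 at the transition state came out 0.23 Å too short. The second new bond stands at a C9-C6 distance of 2.53 Å, against a C9-C6 distance of 1.51 Å at the product end of the path. The blind forecast of 2.40 Å for C9-C6 at the transition state came out 0.13 Å too short, which counts as a hit. C9-C6 at the transition state, 2.53 Å, is longer than C1-C2, 2.48 Å.

Next we need a scale. By bond order is meant the Wiberg bond order in the IAO basis, by charge the IAO charge, at B3LYP-D3(BJ)/def2-SVP. We begin with charge. At the saddle point partner A has given up 0.13 e of charge at the transition state, and partner B has taken up 0.13 e of charge at the transition state. On the board we write a charge of -0.37 e on C1 at the reactant end of the path, then a charge of -0.29 e on C1 at the transition state. Beside it goes a charge of -0.40 e on C9 at the reactant end of the path, then a charge of -0.32 e on C9 at the transition state.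

The frontier orbitals go up on the board as well. We set the HOMO of partner A at -4.3 eV at B3LYP-D3(BJ)/def2-SVP beside the LUMO of partner B at 0.0 eV at B3LYP-D3(BJ)/def2-SVP. Across from them stand the HOMO of partner B at -7.3 eV at B3LYP-D3(BJ)/def2-SVP and the LUMO of partner A at 0.1 eV at B3LYP-D3(BJ)/def2-SVP. The gap from the HOMO of partner B to the LUMO of partner A at B3LYP-D3(BJ)/def2-SVP, 7.4 eV, is larger than the gap from the HOMO of partner A to the LUMO of partner B at B3LYP-D3(BJ)/def2-SVP, 4.3 eV.

What remains is the bonding at the saddle point. In the bonds that the partners bring we read a bond order of 1.37 for C1-N8 at the transition state, a bond order of 2.65 for C2-C6 and a bond order of 1.35 for N8-C9. For the new bonds the calculation has a bond order of 0.22 for C1-C2 and a bond order of 0.20 for C9-C6. C1-C2 has covered 21% of the way to its product bond order, and C9-C6 has covered 19% of the way to its product bond order. The two forming bonds have made 20% of their change in bond order on average. C1-C2 and C9-C6 are about equally far along at the transition state. The saddle point carries a synchronicity of 0.96 at the transition state. Along the path C1-C2 and C9-C6 change together, and along the path the bonds change in one stage. The blind forecast that the transition state would be early holds: the transition state is early.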